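What does the formyl carbon have to do? On seeing `O=[CH:7][c:1]1[n:9]cn[o:2]1` next to `O=[CH:7][O:2]N=C[N+:9]#[C-:1]`, the forecaster pictured the formyl carbon walking from the ring carbon onto the ring oxygen while the ring opens. The drawn structures say this much: C7-C1 breaks, C1-O2 breaks, and C7-O2 forms. C7, C1 and O2 are the three atoms of the ring that the reacting atoms make at the saddle point. In the product C1 keeps N9 as its only neighbour.

How costly should this be? The forecaster reasoned that the stabilisation of the heterocycle would have to be given up. It reasoned that the formyl carbon bridging the ring edge would hold two long partial bonds at once. The forecaster thought that the nitrogen lone pairs could assist the ring opening only towards the end. It thought that the carbonyl oxygen might help somewhat by letting the formyl carbon accept density from the attacking oxygen. The forecaster mistook an acyl group for a poor migrating group, though acyl groups generally migrate readily, and on that mistaken premise the shift was expected to be expensive.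

Where on the path should the saddle point lie? The forecaster assumed a climb in energy from reactant to product, so the transition state was expected to look like the product. The old carbon-carbon bond should then be clearly stretched, and the new carbon-oxygen bond should already be fairly short.

What must be known before any of this can be tested? The geometry comes up for inspection at the start. The calculation gives C7-C1 measuring 1.49 Å at the reactant end of the path and C1-O2 measuring 1.34 Å. The saddle point of the calculation shows lengths of 1.77 Å for C7-O2 and 1.82 Å for C7-C1 and 2.36 Å for C1-O2 at the transition state. For the new bond the calculation gives C7-O2 measuring 1.37 Å at the product end of the path.

Lengths alone leave open how far each bond has gone. A word on definitions: the bond orders are of Wiberg's kind, in the IAO basis and the charges are IAO charges, at B3LYP-D3(BJ)/def2-SVP. By the calculation, C1-O2 stands at 85% of its change in bond order at the transition state. For the migrating carbon, C7-O2 stands at 45% of its change in bond order, and C7-C1 stands at 44% of its change in bond order. As for the sequence, along the path C7-O2 lags behind C1-O2, and along the path C7-O2 and C7-C1 change together. Over all three, on average the three forming and breaking bonds stand at 58% of their change in bond order at the transition state.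

How high is the climb? On conventions, what follows is electronic energy at M06-2X/def2-TZVP on geometries from B3LYP-D3(BJ)/def2-SVP in the gas phase wherever nothing else is named, with each barrier counted from the minimum at the reactant end of the path. The calculation gives a barrier of 78.2 kcal/mol in electronic energy above the minimum at the reactant end of the path at M06-2X/def2-TZVP//B3LYP-D3(BJ)/def2-SVP in the gas phase. For the whole step it gives a reaction energy of 31.5 kcal/mol in electronic energy between the minima at the two ends of the path at M06-2X/def2-TZVP//B3LYP-D3(BJ)/def2-SVP in the gas phase.

Now the guesses, one at a time. On the height: the blind forecast of 48.0 kcal/mol for the barrier in electronic energy above the minimum at the reactant end of the path at M06-2X/def2-TZVP//B3LYP-D3(BJ)/def2-SVP in the gas phase came out 30.2 kcal/mol too low. On the new bond: the blind forecast of 1.80 Å for C7-O2 at the transition state came out 0.03 Å too long, which counts as a hit. On the old bond to the formyl carbon: the forecast of 2.05 Å for C7-C1 came out 0.23 Å too long. On the place of the saddle point: the blind forecast that the transition state would be late does not hold: the transition state is central.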